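As drawn, the 4-bromophenyl member is `O=[C:8]1[CH2:7][C@@:4](c2ccccc2)(c2ccc(Br)cc2)[O:3]1>>O=[C:8]=[O:3].Brc1ccc([C:4](c2ccccc2)=[CH2:7])cc1` and the 2-fluorophenyl member is `O=[C:8]1[CH2:7][C@:4](c2ccccc2)(c2ccccc2F)[O:3]1>>O=[C:8]=[O:3].Fc1ccccc1[C:4](c1ccccc1)=[CH2:7]`.

Taken from left to right as drawn, each of the two reactions is a loss of carbon dioxide from a beta-lactone ([2+2] cycloreversion to an alkene).

Both members share one reacting core. Each left-hand side is a single molecule, a beta-lactone with a four-membered ring, and each right-hand side is two molecules, carbon dioxide and an alkene with two aryl groups on one carbon. The ring runs from the carbonyl carbon C8 through the methylene carbon C7 to C4, and returns through the ring oxygen O3 to C8. C4 carries a phenyl group and one further aryl group. On the right-hand side, carbon dioxide holds C8 and O3, and the alkene holds C4 and C7, with C7 as its methylene end. C7-C8 breaks, and C4-O3 breaks. C7-C4 rises to a double bond, that of the alkene, and O3-C8 rises to a double bond, one of the two in carbon dioxide.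

The changed group is the further aryl group on C4: a 4-bromophenyl group in the 4-bromophenyl member and a 2-fluorophenyl group in the 2-fluorophenyl member. On the left-hand side this group is bonded directly to C4, a ring atom whose bonds change. On the right-hand side it is bonded to C4 as an alkene carbon. Within the group, bromine stands para to the ring carbon attached to C4, and fluorine stands ortho to it, on the neighbouring ring carbon.

The four numbers rest on the structures optimised in the gas phase; reaction energies are ranked with their signs, the more negative being the lower, and not ranked at 1.0 kcal/mol or less apart; the level B3LYP-D3(BJ)/def2-SVP and electronic energy are common to the four reaction energies; right-hand side less left-hand side, taken between the separate, relaxed molecules of the two sides: that is either member's reaction energy.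

The 4-bromophenyl member's reaction energy in the gas phase amounts to -12.1 kcal/mol, the 2-fluorophenyl member's to -9.8 kcal/mol; the difference comes to 2.3 kcal/mol, and the lower value belongs to the 4-bromophenyl member.

In a conductor-like polarizable continuum model of acetonitrile the reaction energy of the 4-bromophenyl member is -9.6 kcal/mol and that of the 2-fluorophenyl member -8.8 kcal/mol; neither is named as the lower, since 0.8 kcal/mol is too close to call.

The difference, the 2-fluorophenyl member's reaction energy less the 4-bromophenyl member's, is itself a reaction energy: that of a formal exchange, the 2-fluorophenyl member's reaction run forwards and the 4-bromophenyl member's run backwards.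

On going from the gas phase to the conductor-like model of acetonitrile the reaction energy of the 4-bromophenyl member shifts by +2.5 kcal/mol, the one of the 2-fluorophenyl member by +1.0 kcal/mol: the difference goes from +2.3 kcal/mol to +0.8 kcal/mol, a change of 1.5 kcal/mol.

In this class, where 196 pairs of 106 reactions are counted, one reaction energy shifts by 2.7 kcal/mol and a pair's difference by 0.6 kcal/mol (median sizes); in eight pairs out of ten the difference changes by 1.0 kcal/mol at most; 140 pairs can be ranked in the gas phase, and in the conductor-like model of acetonitrile the ranking is unchanged in 120, reversed in none and lost, as too close, in 20; this pair was itself counted for the class.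

For a pair of the class that was not counted, the difference in the conductor-like model of acetonitrile can be put equal to the one in the gas phase, a rule that is off by 1.0 kcal/mol or less eight times out of ten; in 120 of the 140 ranked pairs the lower member stays the same; single reaction energies are shifted at least twice as much, 2.7 kcal/mol against 0.6 kcal/mol in the median; agreement between the two settings is counted; the accuracy of the continuum model is a separate matter.

In this pair the difference changes by 1.5 kcal/mol, outside the rule's 1.0 kcal/mol; in the gas phase the lower reaction energy belongs to the 4-bromophenyl member; in the conductor-like model of acetonitrile the call is too close.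

How often such an estimate holds was counted on some computed cases of the class; for further cases it may hold less often.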